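The question: which bonds change in the step `C[C:8]1=[C:7](c2ccoc2)[CH2:1][S:3](=O)(=O)[CH2:6]1>>C[C:8]([C:7](c1ccoc1)=[CH2:1])=[CH2:6].O=[S:3]=O`, and how high is its barrier?

C1-S3 breaks and C6-S3 breaks. C1-C7 rises to a double bond, C8-C6 rises to a double bond, and C7-C8 drops to a single bond. Those five bonds are the whole change: no pair of atoms that stands apart in the reactant ends up bonded, so the skeleton gains no new connection.

The reactant is a five-membered ring with one sulfur atom in it. Going round the ring, S3 is bonded to C1, C1 to C7, C7 to C8, C8 to C6, and C6 back to S3. S3 carries two oxygen atoms, each drawn with a double bond, and these stay on it through the step, so the sulfur leaves as sulfur dioxide. S3 has four neighbours in the reactant, two carbons and two oxygens, and two neighbours in the product, both oxygens.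

C7 bears the furan ring and C8 bears a methyl group. Neither substituent takes part in the bond changes, and the furan ring is the same ring on both sides of the arrow. The two bonds to sulfur are not alike as drawn: C1 stands next to the furan-bearing C7, and C6 stands next to the methyl-bearing C8.

Without sulfur, the four ring carbons C1, C7, C8 and C6 remain joined in that order as an open chain. C1 and C6 keep their two hydrogens each and end as the methylene ends of a diene. The reactant's chain holds one double bond, in its middle, between C7 and C8; the product's chain holds two, at its ends. One molecule enters and two leave. What remains is the height of the barrier, and that takes a calculation.

Energies are electronic, at B3LYP-D3(BJ)/def2-SVP; the barrier is counted from the minimum at the reactant end of the path; each number in a solvent rests on single points at the gas-phase geometries and is set against the gas phase; 0.5 kcal/mol or less counts as about the same. For this loss of sulfur dioxide the calculation finds a barrier of 21.8 kcal/mol in the gas phase. For acetonitrile, the conductor-like model raises the barrier by 1.0 kcal/mol; SMD raises it by 1.4 kcal/mol. For toluene, the conductor-like model raises the barrier by 0.7 kcal/mol; SMD raises it by 1.0 kcal/mol. Acetonitrile and toluene leave the barrier about where the other does, 0.3 kcal/mol apart, both in the conductor-like model. By charge is meant the IAO charge. The labelled atoms are the ring's two methylene carbons C1 and C6, its sulfur S3, and the two carbons of its double bond, C7 and C8; at them C1-S3 breaks, C6-S3 breaks, C1-C7 rises to a double bond, C8-C6 rises to a double bond, and C7-C8 drops to a single bond. At the transition state the labelled atoms bear 0.64 e less charge, signs aside, than at the reactant end of the path. Take 100 steps computed alike whose labelled atoms bear over 0.10 e less charge, signs aside, at the transition state: acetonitrile in the conductor-like model lowers the barrier in 31 of them, leaves it about the same in 37 and raises it in 32; this step is among the 32 with the higher barrier; in SMD acetonitrile raises this step's barrier. This step's gas-phase barrier is better taken from ωB97M-V/def2-TZVP, which on the same geometries gives 36.1 kcal/mol.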